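`COC(=O)[C:2]1=[CH:5]C[CH:9]=[CH:1]1.C[CH:6]=[O:3]>>COC(=O)[C:2]1=[CH:1][C@H:9]2C[C@@H:5]1[O:3][C@H:6]2C`

`C[C:2]1=[CH:5]C[CH:9]=[CH:1]1.C[CH:6]=[O:3]>>C[C:2]1=[CH:1][C@@H:9]2C[C@H:5]1[O:3][C@@H:6]2C`

Each of the two reactions drawn here, read from left to right, is a hetero-Diels-Alder reaction of a diene with a heterodienophile.

One thing differs between the two drawings: the group on C2, which is a methoxycarbonyl group in the methoxycarbonyl member and a methyl group in the methyl member. Everything else is shared. The ring partner is a cyclopentadiene carrying that group. Its double bonds are C2-C5 and C9-C1, joined through C1-C2, and a ring methylene links C5 and C9. So the diene ends are C5 and C9, and the inner carbons are C2 and C1. The other partner is acetaldehyde, with the carbonyl C6-O3 and a methyl group on C6.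

Two bonds form in both members: C9-C6 forms and C5-O3 forms. No bond breaks as drawn. C6-O3 drops to a single bond, C9-C1 drops to a single bond, C2-C5 drops to a single bond, and C1-C2 rises to a double bond.

Where the varied group sits: C2 takes on no new bond itself, but it stands directly next to C5, the carbon that bonds to O3. Note that C1 lies between C2 and C9.

Each product is a bridged bicycle of seven ring atoms. The new six-membered ring runs C5, O3, C6, C9, C1, C2, and the ring methylene bridges C5 and C9. The varied group stays on C2, now at the ring double bond.

The kind of energy and the medium stay the same throughout: electronic energy, in the gas phase; both members' barriers are counted from the separated molecules; at 1.0 kcal/mol or less a gap counts as too close to call; no structure is optimised anew for either level: the geometries are those of B3LYP-D3(BJ)/def2-SVP.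

At M06-2X/def2-TZVP the barrier is 20.8 kcal/mol for the methoxycarbonyl member and 22.5 kcal/mol for the methyl member, a gap of 1.7 kcal/mol with the methoxycarbonyl member as the lower.

The barriers at ωB97M-V/def2-TZVP are 20.4 kcal/mol for the methoxycarbonyl member and 21.9 kcal/mol for the methyl member, a gap of 1.5 kcal/mol with the methoxycarbonyl member as the lower.

Going from M06-2X/def2-TZVP to ωB97M-V/def2-TZVP, the barrier of the methoxycarbonyl member moves by -0.4 kcal/mol, that of the methyl member by -0.6 kcal/mol; with its sign, as the methyl member's barrier less the methoxycarbonyl member's, the gap reads +1.7 kcal/mol and then +1.5 kcal/mol: a move of 0.2 kcal/mol.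

Among 527 counted pairs that 530 reactions of the class form, 0.5 kcal/mol is the median size of a barrier's move and 0.2 kcal/mol that of a gap's; eight of ten gaps move by 0.4 kcal/mol or less; 379 of the pairs have a gap that is called at M06-2X/def2-TZVP: at ωB97M-V/def2-TZVP the order is kept in 361 of these, turned round in none and too close to call in 18; the count holds this pair too.

With a further pair of the class in view, the gap at ωB97M-V/def2-TZVP is usually found within 0.4 kcal/mol of the gap at M06-2X/def2-TZVP; a barrier by itself moves by 0.5 kcal/mol in the median, at least twice as far as a gap (0.2 kcal/mol); how true either level is lies outside these numbers.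

For this pair the gap's move is 0.2 kcal/mol: within the 0.4 kcal/mol of eight in ten; the methoxycarbonyl member has the lower barrier at M06-2X/def2-TZVP and at ωB97M-V/def2-TZVP alike: the order holds.

How often such an estimate holds was counted on some computed cases of the class; for further cases it may hold less often.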